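`C[C:1]1(C)[CH:3]=[CH:5][CH:6]=[C:2](c2ccccc2)[S:8]1`

Let me look at what is drawn. Two methyl groups sit on C1. A phenyl group sits on C2. S8 links these two carbons in a six-membered ring, and C3, C5 and C6 complete it. I write the step down: `C[C:1]1(C)[CH:3]=[CH:5][CH:6]=[C:2](c2ccccc2)[S:8]1>>C[C:1](C)=[CH:3]/[CH:5]=[CH:6]\[C:2](c1ccccc1)=[S:8]`

As drawn, from left to right, this step is a six-electron ring opening of a 2H-thiopyran, in which the bond from sulfur to the saturated ring carbon breaks, to an open-chain thiocarbonyl compound with a cis middle double bond.

I go through the bonds. S8-C1 breaks. C1-C3 rises to a double bond. C5-C6 rises to a double bond. S8-C2 rises to a double bond. C3-C5 drops to a single bond. C6-C2 drops to a single bond.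

What should a reader of these structures foresee? The forecaster reasoned that the two methyl groups would weaken the breaking bond. It reasoned that the phenyl group would conjugate with the new thiocarbonyl and assist the opening. The forecaster thought the thiocarbonyl double bond weak, so it judged the trade from a sigma bond to sulfur a poor one. It argued, mistakenly, that the ring would lose its cyclic delocalization; the ring has none to lose, since the saturated C1 interrupts the conjugation. The forecaster expected the closed ring to be the lower minimum, and it guessed a barrier softened by the methyl and phenyl groups.

I want a height now. What follows is electronic energy at ωB97M-V/def2-TZVP on geometries from B3LYP-D3(BJ)/def2-SVP in the gas phase wherever nothing else is named, with each barrier counted from the reactant at its lowest located minimum. The calculation gives a barrier of 32.5 kcal/mol in electronic energy above the reactant at its lowest located minimum at ωB97M-V/def2-TZVP//B3LYP-D3(BJ)/def2-SVP in the gas phase. On the height of the climb, the blind forecast of 30.0 kcal/mol for the barrier in electronic energy above the reactant at its lowest located minimum at ωB97M-V/def2-TZVP//B3LYP-D3(BJ)/def2-SVP in the gas phase lies 2.5 kcal/mol under the calculated value.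

That is one number for this saddle point. I move on to the other kinds of energy. Zero-point energy is the vibrational energy a molecule keeps at its lowest vibrational level. I start with that term. It leaves a barrier of 31.1 kcal/mol in electronic energy with zero-point energy above the reactant at its lowest located minimum at ωB97M-V/def2-TZVP//B3LYP-D3(BJ)/def2-SVP in the gas phase. Enthalpy comes next, with a barrier of 31.2 kcal/mol in enthalpy above the reactant at its lowest located minimum at ωB97M-V/def2-TZVP//B3LYP-D3(BJ)/def2-SVP in the gas phase. Free energy follows, with a barrier of 30.8 kcal/mol in free energy (harmonic, 1 atm) above the reactant at its lowest located minimum at ωB97M-V/def2-TZVP//B3LYP-D3(BJ)/def2-SVP in the gas phase. Changing the standard state gives a barrier of 30.8 kcal/mol in free energy (harmonic, 1 M) above the reactant at its lowest located minimum at ωB97M-V/def2-TZVP//B3LYP-D3(BJ)/def2-SVP in the gas phase. Changing the low modes gives a barrier of 30.8 kcal/mol in free energy (low modes after Grimme, 1 atm) above the reactant at its lowest located minimum at ωB97M-V/def2-TZVP//B3LYP-D3(BJ)/def2-SVP in the gas phase. Changing both at once gives a barrier of 30.8 kcal/mol in free energy (low modes after Grimme, 1 M) above the reactant at its lowest located minimum at ωB97M-V/def2-TZVP//B3LYP-D3(BJ)/def2-SVP in the gas phase.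

Now I check the geometry's own level. Going from electronic energy to electronic energy with zero-point energy at B3LYP-D3(BJ)/def2-SVP in the gas phase lowers the barrier, counted from the reactant at its lowest located minimum, by 1.4 kcal/mol. Going from electronic energy to enthalpy at B3LYP-D3(BJ)/def2-SVP in the gas phase lowers the barrier, counted from the reactant at its lowest located minimum, by 1.3 kcal/mol. Going from electronic energy to free energy (harmonic, 1 atm) at B3LYP-D3(BJ)/def2-SVP in the gas phase lowers the barrier, counted from the reactant at its lowest located minimum, by 1.7 kcal/mol.

Next I keep the structures and change the level. With the saddle point and the minima on both sides kept as optimised at B3LYP-D3(BJ)/def2-SVP, the barrier in electronic energy above the reactant at its lowest located minimum in the gas phase comes to 24.7 kcal/mol at B3LYP-D3(BJ)/def2-SVP, 23.6 kcal/mol at B3LYP/6-31G(d), 30.1 kcal/mol at ωB97X-D/6-311+G(d,p), 30.7 kcal/mol at ωB97X-D/def2-SVP and 32.5 kcal/mol at ωB97M-V/def2-TZVP. I take each shift in turn. In electronic energy in the gas phase, the change from B3LYP-D3(BJ)/def2-SVP to B3LYP/6-31G(d)//B3LYP-D3(BJ)/def2-SVP lowers the barrier, counted from the reactant at its lowest located minimum, by 1.1 kcal/mol. In electronic energy in the gas phase, the change from B3LYP-D3(BJ)/def2-SVP to ωB97X-D/def2-SVP//B3LYP-D3(BJ)/def2-SVP raises the barrier, counted from the reactant at its lowest located minimum, by 6.0 kcal/mol. In electronic energy in the gas phase, the change from B3LYP-D3(BJ)/def2-SVP to ωB97X-D/6-311+G(d,p)//B3LYP-D3(BJ)/def2-SVP raises the barrier, counted from the reactant at its lowest located minimum, by 5.4 kcal/mol.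

Where does the step lead? I look at the open chain.

The path ends with a 24.9 kcal/mol reaction energy in electronic energy between the minima at the two ends of the path at ωB97M-V/def2-TZVP//B3LYP-D3(BJ)/def2-SVP in the gas phase. The geometry's own level gives a 19.2 kcal/mol reaction energy in electronic energy between the minima at the two ends of the path at B3LYP-D3(BJ)/def2-SVP in the gas phase. The separate molecules show a 20.1 kcal/mol reaction energy in electronic energy between the separate, relaxed molecules of the two sides at ωB97M-V/def2-TZVP//B3LYP-D3(BJ)/def2-SVP in the gas phase. The blind forecast of 10.0 kcal/mol for the reaction energy in electronic energy between the separate, relaxed molecules of the two sides at ωB97M-V/def2-TZVP//B3LYP-D3(BJ)/def2-SVP in the gas phase lies 10.1 kcal/mol under the calculated value.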